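A: The forecaster could see the structures and the bonds that change, and it could see no number of the calculation.

B: Then put the structures down before anything else.

A: The step as drawn is `CC(C)(C)O[C@:7](Oc1ccccc1)([N@@H+:2](CCNc1ccnc2cc(Cl)ccc12)Cc1cc(=O)c(O)cn1C1CC1)[O-:11].[nH:4]1cccc[c:5]1=[O:8]>>CC(C)(C)O[C@:7]([N:2](Cc1cc(c(cn1C1CC1)O)=O)CCNc1ccnc2c1ccc(c2)Cl)([OH:11])Oc1ccccc1.c1cc[c:5]([n:4]c1)[OH:8]`. As drawn, the step is a proton relay by way of 2-pyridone which converts a zwitterionic tetrahedral adduct into the neutral one.

B: What can anyone read off that?

A: C7 is bonded to a tert-butoxy oxygen, a phenoxy oxygen, O11 and N2. O11 carries a formal negative charge, and N2 carries a formal positive charge and H2. In the pyridone, H4 is bonded to N4, and O8 is double-bonded to C5. In the products, N2 is neutral, O11 carries the former H4, and O8 carries the former H2. O11-H4 and H2-O8 form; N2-H2 and N4-H4 break.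

B: How did the forecaster get from there to a barrier?

A: It reasoned that the two separated charges should be poorly stabilised. It expected their removal to release more than enough energy to pay for the tautomer change. The forecaster concluded that this release should pull the barrier down, and it expected the ring formed with the pyridone to need little reorganisation.

B: And how did it picture the two hydrogens?

A: The forecaster reasoned that the alkoxide at O11 should be the driving force. It expected H4 to leave N4 well before H2 had left N2. It expected O8 then to become basic enough to pull on H2. The forecaster pictured N4-H4 clearly stretched at the transition state, and it pictured N2-H2 less advanced but lengthened beyond a normal ammonium bond.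

B: What do the numbers rest on?

A: The source of both energies and geometries is OrbMol v2 (a neural network potential). Throughout, the measure is gas-phase electronic energy, from the path's first minimum, where nothing else is named; in that minimum the molecules form a single complex. One starting conformer underlies the barrier.

B: How do the two sides of the step compare?

A: The computed step has a reaction energy that comes to 2.8 kcal/mol between the path's two minima, where the products lie together as one complex. At this level and between these minima the step is uphill, so the forecaster's guess of a net release of energy did not hold.

B: And how high is the saddle point?

A: This step has a barrier that comes to 8.7 kcal/mol. The blind forecast of 3.0 kcal/mol for the barrier lies 5.7 kcal/mol under the calculated value.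

B: Now the bonds. What do the two that form look like at the saddle point?

A: H2-O8 at the saddle, 1.33 Å, is longer than O11-H4, 1.05 Å. The product structures have O11-H4 at 1.00 Å at the path's end and an H2-O8 distance of 1.00 Å in the path's last minimum.

B: How are bond orders counted here?

A: Wiberg bond orders were computed with GFN2-xTB. The saddle point has O11-H4 with a bond order of 0.68 at the saddle point and H2-O8 with a bond order of 0.34. The same structure also has N2-H2 with a bond order of 0.54 and N4-H4 with a bond order of 0.18.

B: And C7-O11 and O8-C5?

A: Here the saddle point has C7-O11 with a bond order of 1.07 and O8-C5 with a bond order of 1.28.

B: Now the two bonds that break, in ångström. Begin with N2-H2.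

A: In the calculation this bond shows N2-H2 at 1.04 Å at the reactant end and an N2-H2 distance of 1.20 Å in the transition state. The guess of 1.18 Å for N2-H2 is 0.02 Å shorter than the calculated value.

B: And N4-H4?

A: Its two computed values are an N4-H4 distance of 1.04 Å in the path's first minimum and an N4-H4 distance of 1.56 Å at the saddle point. The guess of 1.30 Å for N4-H4 is 0.26 Å shorter than the calculated value. The potential was trained to match ωB97M-V/def2-TZVPD. To agree with DFT on like steps, the energy of the saddle point was lowered by three tenths of a kcal/mol.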